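A: Here is the structure, drawn: `COCc1c[c:5]2n(n1)c(OC)cc[c:8]2[C:1](=[O:6])[NH:7][c:2]1c(Cl)c[n+]([O-])c[c:4]1Cl`. Walk along it from the far end.

B: A methoxymethyl arm sits on a five-membered ring with two adjacent nitrogens. That ring shares C5 and one nitrogen with a six-membered ring bearing a methoxy group. C8 of that ring carries C1, with O6 on it. C1-N7 leads to the nitrogen holding H7 and C2 of a pyridine oxide ring, with chlorines flanking C2, one on C4.

A: What moves?

B: C1-N7. The step is a rotation around the bond from carbon to nitrogen in an N-aryl amide.

A: Where do the figures come from?

B: The origin of both geometries and energies is OrbMol v2 (a neural network potential).

A: And the forecaster, who saw only the drawing?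

B: The forecaster saw H7 on the oxygen side, with C2 and its ring beside the bicycle, the less favoured arrangement of a secondary amide, and judged the turn downhill. The gap was taken as modest, the chlorines holding the oxide ring roughly perpendicular to the amide plane. Face-to-face contact between the electron-poor ring and the electron-rich bicycle might also help the start. The barrier was traced to breaking overlap between the lone pair on N7 and the carbonyl, and the withdrawing oxide ring and conjugating aryl were thought to trim it. At the saddle, C1-N7 was pictured losing partial double character and stretching as N7 went pyramidal.

A: What came out?

B: Barriers start from the first minimum, in gas-phase electronic energy, except where stated.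

A: The path crosses a saddle point 9.9 kcal/mol above the start in electronic energy, with a barrier of 10.2 kcal/mol in free energy at 298 K, low modes after Grimme.

B: The path was traced from a single starting conformer.

A: On the barrier in electronic energy the forecaster named 14.0 kcal/mol, which is 4.1 kcal/mol too high. The end faces a barrier of 11.9 kcal/mol in electronic energy for the way back.

B: The end lies 2.0 kcal/mol below the start in electronic energy; in free energy at 298 K the end lies at -2.1 kcal/mol against the start. For end minus start in electronic energy the guess stood at -3.0 kcal/mol, 1.0 kcal/mol too low.

A: What flanks O6 along the way?

B: The side of O6 is held by H7 before the turn and by C2 after the turn. At the saddle point both groups on N7 lean toward O6, one on each face of the carbonyl plane.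

A: How do the torsions run?

B: The torsion angle O6-C1-N7-H7 goes from about 10° through 56° in the transition structure to about 155°. At the transition state the dihedral angle O6-C1-N7-C2 comes to -77°; it is about -165° before the turn and about 5° after the turn.

A: And the bond itself?

B: At the saddle point C1-N7 stands at 1.45 Å; it is 1.39 Å before the turn and 1.38 Å after the turn. The guess for the axis at the transition state, 1.44 Å, came out 0.01 Å too short.

A: What does N7 do?

B: The angle sum at N7 is 360° before the turn, about 345° at the saddle and 354° after the turn.

A: Do the neighbouring bonds join in?

B: A turn about C8-C1 comes with the motion. At the transition state the departure from flat about C8-C1 comes to about 0°; it is about 40° before the turn and about 20° after the turn. N7-C2 turns as well on the way. The tilt about N7-C2, counted from flat, moves from about 50° through about 30° in the transition structure to about 65°.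

A: Which level do these energies copy?

B: The potential was built to copy ωB97M-V/def2-TZVPD.

A: What stays open?

B: Only one of the two ways over the top was calculated.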